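The bonds to make in `Clc1ccc([C:3]([CH:10]=[C:5]=[O:4])=[O:1])cc1.C[C:2]#[C:7]C>>C[c:2]1[o:1][c:3](-c2ccc(Cl)cc2)[cH:10][c:5](=[O:4])[c:7]1C` are O1-C2 and C5-C7. As drawn, from left to right, this step is a [4+2] cycloaddition of an alpha-oxoketene with an alkyne to a 4H-pyran-4-one.

Left side, molecule one: `[O:4]=[C:5]=[CH:10][C:3](=[O:1])c1ccc(Cl)cc1`, the alpha-oxoketene. Its chain runs from the ketone carbon C3 through the CH carbon C10 to the ketene carbon C5, with O1 double-bonded to C3 and O4 double-bonded to C5. O1, C3, C10 and C5 are the four atoms this molecule brings to the new ring. Left side, molecule two: `C[C:2]#[C:7]C`, the alkyne, with C2 and C7 as its triple-bonded carbons; these are the two atoms it brings.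

Right side: one molecule, `C[c:2]1[o:1][c:3](-c2ccc(Cl)cc2)[cH:10][c:5](=[O:4])[c:7]1C`, with a six-membered ring holding one oxygen. Ring order: O1, C2, C7, C5, C10, C3. The new O1-C2 bond ties the former ketone oxygen to one alkyne carbon, and the new C5-C7 bond ties the former ketene carbon to the other.

No drawn bond has to break outright; the remaining changes are changes of bond order. O1-C3 drops to a single bond, C10-C5 drops to a single bond, C3-C10 rises to a double bond, and the triple bond C2-C7 ends up double. C5 is now a ring carbonyl carbon, with O4 outside the ring.

At the reacting atoms, C3 carries the para-chlorophenyl group, C10 a hydrogen, and C2 and C7 a methyl group each.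

Both reaction energies are differences between the separate, relaxed molecules of the two sides, product side less reactant side; energies, geometries and harmonic frequencies alike come from B3LYP-D3(BJ)/def2-SVP, gas phase; the class is one in which two molecules become one. This step's reaction energy is -61.2 kcal/mol in electronic energy and -56.0 kcal/mol with zero-point energy: a correction of +5.2 kcal/mol. Every vibration keeps some energy even at absolute zero, its zero-point energy; two molecules end as one, so free motion has turned into further vibrations, and the product side holds more zero-point energy. Over 22,029 computed steps of every class in which two molecules become one (up to 28 non-hydrogen atoms), the correction has a median of +4.5 kcal/mol, and four in five lie between +3.4 kcal/mol and +5.6 kcal/mol; where no class is known, add 4.5 kcal/mol to the electronic reaction energy and keep a margin of 1.1 kcal/mol. That margin comes from the classes counted, most of them cycloadditions, and holds less often outside them. Within the class, over 277 counted steps, the correction has its median at +5.6 kcal/mol; +5.1 kcal/mol to +6.2 kcal/mol holds four of five; this step lies inside that range. The reaction energy with zero-point energy of a further step of this class is estimated by its electronic reaction energy plus 5.6 kcal/mol, the margin being 0.6 kcal/mol, that range's farthest reach from its median; such a margin covers the correction alone and says nothing of how accurate either reaction energy is. On this step, by the count of molecules alone, -61.2 kcal/mol plus 4.5 kcal/mol gives -56.7 kcal/mol, 0.7 kcal/mol from the computed -56.0 kcal/mol: inside the count's margin of 1.1 kcal/mol. The class's rule yields -61.2 kcal/mol plus 5.6 kcal/mol, that is -55.6 kcal/mol, and leaves 0.4 kcal/mol to the computed -56.0 kcal/mol: inside the class's margin of 0.6 kcal/mol; on this step the class's rule is the closer of the two.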